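Look first at what is drawn. One reactant is `C[OH:3]`: a methyl group on O3, and O3 bears H3. The other is `[H]/N=[C:5](C)\[C:6](C)=N\[H]`: C5 and C6 are bonded to each other, each carries a methyl group, and each is doubly bonded to a nitrogen that bears a hydrogen. What sits on C5 sits on C6 as well.

Where is the fork? Both channels hand O3 to one of these carbons and H3 to its neighbour. In channel 1, O3-C5 forms and H3-C6 forms, while O3-H3 breaks and C6-C5 breaks; the products are `[H]/N=[C:5](/C)[O:3]C` and `[H]/N=[CH:6]\C`. In channel 2 the roles are swapped: O3-C6 forms and H3-C5 forms, while O3-H3 breaks and C5-C6 breaks, which gives `[H]/N=[C:6](\C)[O:3]C` and `[H]/N=[CH:5]/C`. In each channel the four reacting atoms form a ring of four atoms at the transition state. Compare the products as drawn and you see that the two channels differ in the arrangement about the carbon-nitrogen double bonds.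

What would you say from the structures alone? The forecaster reasoned that the two carbons are alike in constitution, so that the electronic demand at the new bonds should be the same either way. It thought that the difference should lie in the geometry at the imine nitrogens. The forecaster argued that the products of channel 1 would inherit their arrangement directly from the reactant. The products of channel 2 were mistakenly expected to need an additional distortion at nitrogen; as drawn, they inherit their arrangement from the reactant just as directly. The forecaster expected that channel 1 would have the lower barrier, with a gap between the two.

Now you need energies, and a convention for them: unless something else is named, an energy here is an electronic energy at B3LYP-D3/TZVP in the gas phase, and a barrier is counted from the separate reactants, each as the data set optimised it on its own. The energies are the RGD1 data set's own, at B3LYP-D3/TZVP; the set assigned each saddle point to its reaction with a trained classifier and reports no path followed from any of them at a DFT level; bond orders and charges are ours, at B3LYP-D3(BJ)/def2-SVP on the data set's geometries. On which barrier stands where, the blind forecast that channel 1 would have the lower barrier holds: the barrier in electronic energy at B3LYP-D3/TZVP in the gas phase (above the separate reactants, each as the data set optimised it on its own) on channel 2, 73.9 kcal/mol, is higher than that on channel 1, 71.6 kcal/mol. As for the size of the separation, the blind forecast of 3.0 kcal/mol for the gap by which channel 1 would lie below the other, both barriers taken in electronic energy at B3LYP-D3/TZVP in the gas phase (above the separate reactants, each as the data set optimised it on its own), came out 0.7 kcal/mol too large, which counts as a hit.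

Set the two barriers side by side and the calculation says that the barrier in electronic energy at B3LYP-D3/TZVP in the gas phase (above the separate reactants, each as the data set optimised it on its own) of channel 2 lies 2.3 kcal/mol above that of channel 1. No winner is named among these channels: the data set holds further channels from this reactant that are not told here.

Do the products tell the channels apart in energy? Here the reaction energy in electronic energy at B3LYP-D3/TZVP in the gas phase (between the molecules of the two sides, each as the data set optimised it on its own) on channel 1, -3.4 kcal/mol, and that on channel 2, -3.4 kcal/mol, are about the same.

Then turn to the saddle points themselves. A word on the quantities: the bond orders are of Wiberg's kind, in the IAO basis and the charges are IAO charges, at B3LYP-D3(BJ)/def2-SVP on the data set's geometries. On position, the transition state is central in both channels, and the two channels are about the same in the mean share of their change in bond order that the four forming and breaking bonds have made and the synchronicity, all at the transition state. Which bond stands out in the four-membered ring? In channel 1 it is the carbon-carbon bond: C6-C5 is further along than O3-C5 at the transition state of channel 1, and C6-C5 is further along than O3-H3 at the transition state of channel 1. Channel 2 gives you the matching statements: C5-C6 is further along than O3-C6 at the transition state of channel 2, and at the transition state of channel 2, O3-H3 is less advanced than C5-C6. For the two bonds at oxygen in that channel, O3-H3 and O3-C6 are about equally far along at the transition state of channel 2.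

What remains is the charges on the ring atoms. The optimised saddle point has O3 with a charge of -0.51 e at the transition state of channel 1, C5 with a charge of 0.33 e and H3 with a charge of 0.27 e. Its counterpart has O3 with a charge of -0.43 e at the transition state of channel 2, C6 with a charge of 0.30 e and H3 with a charge of 0.29 e. For the oxygen, the charge on O3 at the transition state of channel 2, -0.43 e, is more positive than that at the transition state of channel 1, -0.51 e. Does the charge on O3 go along with the barrier here? In this pair the lower barrier in electronic energy at B3LYP-D3/TZVP in the gas phase goes with the more negative charge on O3 at the transition state.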